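The bonds to be made and broken are read from the reaction as drawn, `C/[N+:8]([CH2-:2])=[CH:5]\c1ccccc1.Br[C:1]#[CH:7]>>C[N:8]1[CH2:2][C:1](Br)=[CH:7][C@@H:5]1c1ccccc1`: C5-C7 and C2-C1 are new on the product side, and no pair of atoms bonded on the left is drawn apart on the right. As drawn, from left to right, this step is a 1,3-dipolar cycloaddition of an azomethine ylide to an alkyne. In the ylide, `[CH2-:2]/[N+:8](C)=[CH:5]/c1ccccc1`, N8 carries a positive formal charge and C2, a methylene end, a negative one; N8 also bears a methyl group and is double-bonded to C5, which carries a hydrogen and a phenyl group. The other reactant, `[CH:7]#[C:1]Br`, is a terminal alkyne: C7-C1 is its triple bond, with bromine on C1 and hydrogen on C7. The product, `C[N:8]1[CH2:2][C:1](Br)=[CH:7][C@@H:5]1c1ccccc1`, is a neutral molecule built on a five-membered ring that runs N8, C2, C1, C7, C5. The new bond C2-C1 joins the methylene end to the bromine-bearing carbon, and the new bond C5-C7 joins the phenyl-bearing carbon to the hydrogen-bearing alkyne carbon. C5-N8 drops to a single bond, and C7-C1 is the double bond of the ring. C5 is a stereocentre in the product, drawn with one defined configuration. Each reaction energy is taken between the separate, relaxed molecules of the two sides; one set of geometries, optimised at B3LYP-D3(BJ)/def2-SVP, serves both levels; the energies are electronic, in the gas phase. This step's reaction energy is -90.8 kcal/mol at B3LYP-D3(BJ)/def2-SVP and -96.2 kcal/mol at ωB97M-V/def2-TZVP, a shift of -5.4 kcal/mol. In this class, with 482 steps counted, the same change of level shifts the reaction energy by -3.8 kcal/mol in the median, by -5.5 kcal/mol to -1.4 kcal/mol in eight of ten; this step is among those counted and lies inside that span. For a further step of this class, the reaction energy at ωB97M-V/def2-TZVP is estimated as the one at B3LYP-D3(BJ)/def2-SVP less 3.8 kcal/mol, with a margin of 2.4 kcal/mol, as far as that span reaches from the median; what the margin covers is the shift's spread among the counted steps, not the error of either level. Worked on this step, -90.8 kcal/mol less 3.8 kcal/mol makes -94.6 kcal/mol; at ωB97M-V/def2-TZVP the calculation gives -96.2 kcal/mol; the difference, 1.6 kcal/mol, is inside the margin.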